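I read the step as drawn: `COC(=O)[C:8](/[CH:4]=[N:5]/c1ccncc1)=[N+:6]=[N-:7]>>COC(=O)[c:8]1[cH:4][n:5](-c2ccncc2)[n:7][n:6]1`. C8 carries the ester group and the diazo unit, with N6 bound to C8 and N7 at the open end. N6 has the formal plus charge and N7 the formal minus. C4 sits next to C8, bears one hydrogen and is double-bonded to N5. N5 carries the pyridine ring. The ester group and the pyridine ring stand unchanged on both sides of the arrow. So the open end of the diazo unit and the imine nitrogen are the two atoms that must meet. On the right, N5-N7 forms. C4-C8 gains double-bond character. N5-C4 drops to a single bond, and so does C8-N6. The product holds a five-membered ring with three nitrogens in a row.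

The step drawn here, read from left to right, is a ring closure of an alpha-diazoimine to a 1,2,3-triazole.

How high is the saddle point on this path? From which zero do I count it? What happens to the number when the level changes on the same geometries? What does a continuum around the molecule do to it? I take these in turn.

I need a convention before any energy. Barriers are counted from the reactant at its lowest located minimum; unless something else is named they are given in electronic energy, in the gas phase, at ωB97M-V/def2-TZVP//B3LYP-D3(BJ)/def2-SVP. I have one molecule here and no second partner, so the zero is a minimum of this molecule. Counted that way, the saddle point stands at a barrier of 10.3 kcal/mol in electronic energy above the reactant at its lowest located minimum at ωB97M-V/def2-TZVP//B3LYP-D3(BJ)/def2-SVP in the gas phase. The minimum at the reactant end of the path is a starting point of its own. From there, the calculation shows a barrier of 10.3 kcal/mol in electronic energy above the minimum at the reactant end of the path at ωB97M-V/def2-TZVP//B3LYP-D3(BJ)/def2-SVP in the gas phase.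

Now I keep the geometries and change the level. The barrier in electronic energy above the reactant at its lowest located minimum in the gas phase, always with the saddle point and the minima on both sides as optimised at B3LYP-D3(BJ)/def2-SVP, comes to 7.7 kcal/mol at B3LYP-D3(BJ)/def2-SVP, 8.7 kcal/mol at PBE0-D3(BJ)/def2-TZVP, 10.2 kcal/mol at ωB97X-D/6-311+G(d,p), 9.5 kcal/mol at ωB97X-D/def2-SVP and 10.3 kcal/mol at ωB97M-V/def2-TZVP. I set two of these against the level of the geometry itself. Set against B3LYP-D3(BJ)/def2-SVP, ωB97X-D/6-311+G(d,p)//B3LYP-D3(BJ)/def2-SVP raises the barrier, counted from the reactant at its lowest located minimum, by 2.5 kcal/mol, both in electronic energy in the gas phase. In the same way, set against B3LYP-D3(BJ)/def2-SVP, ωB97X-D/def2-SVP//B3LYP-D3(BJ)/def2-SVP raises the barrier, counted from the reactant at its lowest located minimum, by 1.8 kcal/mol, both in electronic energy in the gas phase.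

Last I surround the molecule with a continuum, in four versions. Going from the gas phase to a conductor-like polarizable continuum model of acetonitrile at B3LYP-D3(BJ)/def2-SVP, in electronic energy, moves the barrier, counted from the reactant at its lowest located minimum, by 0.4 kcal/mol, which counts as about the same. With the other model of that solvent, going from the gas phase to the SMD (solvation model based on density) continuum model of acetonitrile at B3LYP-D3(BJ)/def2-SVP, in electronic energy, moves the barrier, counted from the reactant at its lowest located minimum, by 0.3 kcal/mol, which counts as about the same. Then I change the solvent. Going from the gas phase to a conductor-like polarizable continuum model of toluene at B3LYP-D3(BJ)/def2-SVP, in electronic energy, moves the barrier, counted from the reactant at its lowest located minimum, by 0.2 kcal/mol, which counts as about the same. Likewise, going from the gas phase to the SMD (solvation model based on density) continuum model of toluene at B3LYP-D3(BJ)/def2-SVP, in electronic energy, moves the barrier, counted from the reactant at its lowest located minimum, by 0.5 kcal/mol, which counts as about the same.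

Where does the step lead? The ring closure has a reaction energy of -12.5 kcal/mol in electronic energy between the minima at the two ends of the path at B3LYP-D3(BJ)/def2-SVP in the gas phase. It has a reaction energy of -17.0 kcal/mol in electronic energy between the minima at the two ends of the path at ωB97M-V/def2-TZVP//B3LYP-D3(BJ)/def2-SVP in the gas phase.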